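Let us put both molecules on the board and read them as drawn. The first partner is `O[C:4](O)=[O:5]`: its carbon C4 carries two hydroxyl groups and a double bond to O5. The second is `N=[C:1](N)[NH2:6]`: its carbon C1 carries an imine nitrogen, one amino group that takes no part, and the amino nitrogen N6. Both reacting carbons are thus bound to three heteroatoms each.

Now the product, `[H]/N=[C:1](/N)[O:5][C:4](O)(O)[NH2:6]`. O5 sits between C1 and C4, and N6 with its two hydrogens is on C4, next to the two hydroxyl groups. Reading the change bond by bond: C4-N6 forms, O5-C1 forms, C1-N6 breaks. C4-O5 drops to a single bond. The amino group passes from C1 to C4, the oxygen ends up bridging the two carbons, and no hydrogen has to move. At the saddle point the reacting atoms C1, N6, C4 and O5 form a ring of four atoms.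

What we want to know is how high this saddle point lies, and how that height depends on the level at which we ask. Which number does each level give for this step? And by how much does each stand apart from the level that supplied the structures?

We fix our convention once: the level is B3LYP-D3(BJ)/def2-SVP in the gas phase and the energies are given in electronic energy, unless something else is named; a barrier is counted from the separated molecules. The saddle point and the minima on both sides were optimised there, and everything else on our board is a single point on those structures. To begin, we have a barrier in electronic energy above the separated molecules at B3LYP-D3(BJ)/def2-SVP in the gas phase that comes to 52.3 kcal/mol.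

We go down the board one line at a time. Next the calculation finds a barrier in electronic energy above the separated molecules at B3LYP/def2-SVP//B3LYP-D3(BJ)/def2-SVP in the gas phase that comes to 57.6 kcal/mol. Then we write down a barrier in electronic energy above the separated molecules at M06-2X/def2-TZVP//B3LYP-D3(BJ)/def2-SVP in the gas phase that comes to 57.3 kcal/mol. To close the column we note a barrier in electronic energy above the separated molecules at ωB97M-V/def2-TZVP//B3LYP-D3(BJ)/def2-SVP in the gas phase that comes to 56.3 kcal/mol.

Now the shifts, in the same order. Going from B3LYP-D3(BJ)/def2-SVP to B3LYP/def2-SVP//B3LYP-D3(BJ)/def2-SVP, in electronic energy in the gas phase, raises the barrier, counted from the separated molecules, by 5.3 kcal/mol. Going from B3LYP-D3(BJ)/def2-SVP to M06-2X/def2-TZVP//B3LYP-D3(BJ)/def2-SVP, in electronic energy in the gas phase, raises the barrier, counted from the separated molecules, by 5.0 kcal/mol. Going from B3LYP-D3(BJ)/def2-SVP to ωB97M-V/def2-TZVP//B3LYP-D3(BJ)/def2-SVP, in electronic energy in the gas phase, raises the barrier, counted from the separated molecules, by 4.0 kcal/mol.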